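Begin at the reactant end of the path, before any bond has started to change. You have two partners in front of you, and the reaction as drawn runs `O=[C:8]=[CH:2]F.c1csc([CH:5]=[O:7])c1>>O=[C:8]1[C@H:2](F)[C@@H:5](c2cccs2)[O:7]1`. The step drawn here, read from left to right, is a [2+2] cycloaddition of a ketene with a carbonyl compound to a beta-lactone.

What are the two molecules? One partner is `O=[C:8]=[CH:2]F`. Read it from the unlabelled oxygen: that oxygen is doubly bonded to C8, and C8 is doubly bonded to C2. Its two neighbours are all that C8 has. C2 carries one fluorine and one hydrogen. The other partner is `c1csc([CH:5]=[O:7])c1`, an aldehyde. C5 is the aldehyde carbon: it carries one hydrogen, it is doubly bonded to O7, and its third neighbour is a carbon of a thiophene ring, the ring carbon next to the sulfur. That ring has five atoms, one sulfur and four carbons, and none of its bonds changes in the drawing.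

Which bonds have to change? Two new bonds form, each joining one partner to the other. C2-C5 forms between the fluorine-bearing carbon of the ketene and the aldehyde carbon. C8-O7 forms between the central carbon of the ketene and the aldehyde oxygen. And what becomes of the two double bonds that these atoms share at the start? C2-C8 drops to a single bond. C5-O7 drops to a single bond. Each of these two stays in the product as a bond between the same atoms.

Now look at the other end of the path, the product `O=[C:8]1[C@H:2](F)[C@@H:5](c2cccs2)[O:7]1`. It holds a four-membered ring. Walk round it and you meet C8, C2, C5, O7, and then C8 again. Each partner has given two atoms to it: C2 and C8 from the ketene, C5 and O7 from the aldehyde. What does each ring atom carry? C8 keeps its unlabelled oxygen as a carbonyl group. C2 still has its fluorine and its hydrogen. C5 still has its hydrogen and the thiophene ring. O7 carries nothing further. The fluorine and the thiophene ring therefore stand on neighbouring ring atoms, and C2 and C5 are both drawn as stereocentres.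

A bond's progress is the share made of its change in Wiberg bond order from end to end of the path; the energies, electronic, in the gas phase, at B3LYP-D3(BJ)/def2-SVP, count from the complex of the two partners. This step's barrier is 12.4 kcal/mol and its reaction energy -29.5 kcal/mol. The saddle point has C2-C5 at 2.64 Å (bond order 0.15) and C8-O7 at 1.72 Å (bond order 0.48). The 342 steps of its class, computed alike, have a median of 34% for how far the two forming bonds have come at the saddle point, and eight of ten lie between 29% and 41%; here it is 29% on the mean: this step lies at the lower edge of that span, within a point of its end. Cut in two at their median reaction energy, -30.7 kcal/mol, these steps part so: the more downhill half has its saddle points at a median of 32%, the other half at 36%: 4 points apart, the more downhill half the less far along, but step by step the tie is weak (a correlation of +0.33 between reaction energy and progress; under +0.50): in this class the two halves do not part clearly; this step is of the less downhill half. Three classes computed alike, in the order of their median reaction energies, each with that median and with the median of how far the bonds have come at its saddle points: 196 steps of the kind a retro-Diels-Alder loss of dinitrogen from the bicyclic adduct of an azine and an alkene: -35.2 kcal/mol, 39%; this step's own class, 342 steps: -30.7 kcal/mol, 34%; 49 steps of the kind a loss of carbon monoxide from a pyrrole-2,3-dione to an imidoylketene: +39.7 kcal/mol, 75%. In this step's class the bonds have come within 7 points of the class's median in eight of ten or more of the steps: so much to allow for on a next step of the class. At the more reliable ωB97M-V/def2-TZVP the median reaction energy for the loss of carbon monoxide from a pyrrole-2,3-dione to an imidoylketene would be about +31 kcal/mol in place of +39.7 kcal/mol.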